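`CC(C)[C:2](C)([CH3:9])[O:7][CH:8]=[O:4]>>CC(C)[C:2](C)=[CH2:9].[O:7]=[CH:8][OH:4]`

`C[C:2](C(F)(F)F)([CH3:9])[O:7][CH:8]=[O:4]>>C[C:2](C(F)(F)F)=[CH2:9].[O:7]=[CH:8][OH:4]`

The pair shown is made of two reactions of a single class: each time, from left to right as drawn, an ester pyrolysis (syn elimination of an acid from a carboxylic or carbonic ester).

One group separates the two reactions: the isopropyl group on C2 of the isopropyl member is a trifluoromethyl group in the trifluoromethyl member. On the left-hand side of each reaction stands one molecule, a formate ester. Its C2 carries that group, a methyl group, a second methyl group whose carbon C9 bears H9, and the ester oxygen O7; O7 is joined to C8, which is double-bonded to O4. On the right-hand side stand two molecules, an alkene and formic acid. The bond changes are the same in both members. The H9-C9 bond breaks, and the C2-O7 bond breaks. The H9-O4 bond forms, which places H9 on the acid's hydroxyl oxygen. C9-C2 rises to a double bond, that of the alkene. O7-C8 rises to a double bond, and C8-O4 drops to a single bond. The changed group sits directly on an atom whose bonds change, on each side: on the left-hand side on C2, the carbon bearing O7, and on the right-hand side on C2, the alkene carbon double-bonded to C9.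

The level B3LYP-D3(BJ)/def2-SVP and electronic energy are common to the four reaction energies; the four numbers rest on the structures optimised in the gas phase; a difference of 1.0 kcal/mol or less is too close to call; above that, the lower reaction energy is the more negative or less positive one; one definition serves both members: right-hand side less left-hand side, taken between the separate, relaxed molecules of the two sides. The isopropyl member has a reaction energy of 20.6 kcal/mol in the gas phase, the trifluoromethyl member one of 19.9 kcal/mol; neither is named as the lower, since 0.7 kcal/mol is too close to call. In a conductor-like polarizable continuum model of acetonitrile, 17.5 kcal/mol is computed as the reaction energy of the isopropyl member, 16.3 kcal/mol as that of the trifluoromethyl member: the trifluoromethyl member is lower in reaction energy by 1.2 kcal/mol. The trifluoromethyl member's reaction energy less the isopropyl member's equals the energy of an exchange on paper, in which the trifluoromethyl member's reaction runs forwards and the isopropyl member's backwards. Between the gas phase and the conductor-like model of acetonitrile the shifts in reaction energy are -3.1 kcal/mol for the isopropyl member, -3.6 kcal/mol for the trifluoromethyl member; with its sign, the difference is -0.7 kcal/mol before and -1.2 kcal/mol after the change, 0.5 kcal/mol apart. For 156 counted pairs from 168 reactions of the class, one reaction energy shifts by 2.9 kcal/mol and a pair's difference by 0.3 kcal/mol (median sizes); in eight pairs out of ten the difference changes by 0.6 kcal/mol at most; a lower member is named in the gas phase in 87 pairs; in the conductor-like model of acetonitrile that member stays lower in 75, gives way in none, and the call is too close in 12; the pairs counted for the class include this pair. In the case of one more pair from this class, estimate the difference in the conductor-like model of acetonitrile by the one in the gas phase; eight times out of ten the two lie within 0.6 kcal/mol; the lower member stays the lower in 75 of 87 pairs that can be ranked; for a single reaction energy the median shift is 2.9 kcal/mol: at least twice a difference's 0.3 kcal/mol; whether the continuum model is right in itself, these counts do not say. The rule, applied to this pair, misses by 0.5 kcal/mol, within the 0.6 kcal/mol allowed; the call is too close in the gas phase; in the conductor-like model of acetonitrile the lower reaction energy belongs to the trifluoromethyl member.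

How often such an estimate holds was counted on some computed cases of the class; for further cases it may hold less often.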